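`C[C:8]([C:6](=[O:4])[NH:3]O)=[CH2:1]`

Four atoms carry the whole change, and at the saddle point they form a ring of four: N3, C6, C8 and C1. What has to be known before any energy is asked for? Only what the drawn structures show. In the reactant `C[C:8]([C:6](=[O:4])[NH:3]O)=[CH2:1]` the nitrogen N3, which bears a hydroxyl group, is bonded to the carbonyl carbon C6; C6 is bonded to C8, and C8 holds a methyl group and a double bond to the methylene carbon C1. In the product `C[C:8](=[C:6]=[O:4])[CH2:1][NH:3]O` the nitrogen has moved to the other end of this chain. N3-C1 forms and N3-C6 breaks. C8-C1 drops to a single bond, while C6-C8 rises to a double bond, so that C8, C6 and O4 now stand in a row of two cumulated double bonds.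

How high does the molecule have to climb for this shift of the nitrogen from C6 to C1? A number only means something once its convention is fixed. Here the level is B3LYP-D3(BJ)/def2-SVP in the gas phase and the energies are given in electronic energy, unless something else is named; a barrier is counted from the minimum at the reactant end of the path. The saddle point and the minima on both sides of it were optimised at that level, and every other level is a single point on those structures.

How does the barrier respond when the level is changed? One question concerns the dispersion term alone. The answer from the calculation is that at B3LYP-D3(BJ)/def2-SVP, in electronic energy, the D3(BJ) dispersion term moves the barrier, counted from the minimum at the reactant end of the path, by 0.1 kcal/mol, which counts as about the same. The next question concerns a change of level altogether. In the single-point calculations, going from B3LYP-D3(BJ)/def2-SVP to M06-2X/def2-TZVP//B3LYP-D3(BJ)/def2-SVP, in electronic energy in the gas phase, raises the barrier, counted from the minimum at the reactant end of the path, by 2.5 kcal/mol.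

With the shifts told, what are the barriers themselves? Level by level, the barrier in electronic energy above the minimum at the reactant end of the path in the gas phase, always with the saddle point and the minima on both sides as optimised at B3LYP-D3(BJ)/def2-SVP, comes to 54.2 kcal/mol at B3LYP-D3(BJ)/def2-SVP, 54.1 kcal/mol at B3LYP/def2-SVP and 56.6 kcal/mol at M06-2X/def2-TZVP.

And where does the product minimum lie against the reactant minimum? The geometry's own level yields a reaction energy of 22.7 kcal/mol in electronic energy between the minima at the two ends of the path at B3LYP-D3(BJ)/def2-SVP in the gas phase. Leaving the dispersion term out, one finds a reaction energy of 22.4 kcal/mol in electronic energy between the minima at the two ends of the path at B3LYP/def2-SVP//B3LYP-D3(BJ)/def2-SVP in the gas phase. The remaining level has a reaction energy of 20.2 kcal/mol in electronic energy between the minima at the two ends of the path at M06-2X/def2-TZVP//B3LYP-D3(BJ)/def2-SVP in the gas phase.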